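`COC(OC)[n:4]1[n:6][n:2][c:1](-c2ccccc2)[n:5]1`

Let us start with what is on the board. A phenyl ring sits on C1 and a dimethoxymethyl group sits on N4. The ring that carries these two groups has five atoms, four nitrogens and one carbon. The reaction as drawn is `COC(OC)[n:4]1[n:6][n:2][c:1](-c2ccccc2)[n:5]1>>COC(OC)[N-:4][N+:5]#[C:1]c1ccccc1.[N:6]#[N:2]`. As drawn, from left to right, this step is a loss of dinitrogen from a 2,5-disubstituted tetrazole to a nitrile imine. Two bonds break, C1-N2 and N4-N6, and N2 leaves with N6 as dinitrogen. In the open-chain product, N4 carries a formal negative charge and N5 a formal positive charge.

How high is the saddle point on the way there? And what do we mean when we say "the barrier"? Which kind of energy do we quote, and from which point do we count?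

We need a convention for the count. Barriers are counted from the reactant at its lowest located minimum; unless something else is named they are given in electronic energy, in the gas phase, at ωB97M-V/def2-TZVP//B3LYP-D3(BJ)/def2-SVP. For the electronic energy, the calculation has a barrier of 47.0 kcal/mol in electronic energy above the reactant at its lowest located minimum at ωB97M-V/def2-TZVP//B3LYP-D3(BJ)/def2-SVP in the gas phase.

Now the vibrations come in. Zero-point energy is the vibrational energy that a molecule keeps even in its lowest state. With this term included, we write down a barrier of 43.5 kcal/mol in electronic energy with zero-point energy above the reactant at its lowest located minimum at ωB97M-V/def2-TZVP//B3LYP-D3(BJ)/def2-SVP in the gas phase. Enthalpy is next on the board, and here we have a barrier of 44.1 kcal/mol in enthalpy above the reactant at its lowest located minimum at ωB97M-V/def2-TZVP//B3LYP-D3(BJ)/def2-SVP in the gas phase.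

Then we turn to free energy, where the computed value is a barrier of 42.5 kcal/mol in free energy (harmonic, 1 atm) above the reactant at its lowest located minimum at ωB97M-V/def2-TZVP//B3LYP-D3(BJ)/def2-SVP in the gas phase. Going from electronic energy to free energy (harmonic, 1 atm) at B3LYP-D3(BJ)/def2-SVP in the gas phase lowers the barrier, counted from the reactant at its lowest located minimum, by 4.5 kcal/mol. Next we change the treatment of the low modes, and we note a barrier of 42.9 kcal/mol in free energy (low modes after Grimme, 1 atm) above the reactant at its lowest located minimum at ωB97M-V/def2-TZVP//B3LYP-D3(BJ)/def2-SVP in the gas phase.

The standard state is the last item in this column. For the harmonic treatment, we write a barrier of 42.5 kcal/mol in free energy (harmonic, 1 M) above the reactant at its lowest located minimum at ωB97M-V/def2-TZVP//B3LYP-D3(BJ)/def2-SVP in the gas phase. For the treatment after Grimme, the entry is a barrier of 42.9 kcal/mol in free energy (low modes after Grimme, 1 M) above the reactant at its lowest located minimum at ωB97M-V/def2-TZVP//B3LYP-D3(BJ)/def2-SVP in the gas phase.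

What about the starting point? Our reactant is a single molecule, and the minimum at the reactant end of the path is a starting point of its own. Counted from there, the optimised path has a barrier of 47.0 kcal/mol in electronic energy above the minimum at the reactant end of the path at ωB97M-V/def2-TZVP//B3LYP-D3(BJ)/def2-SVP in the gas phase.

Where does the step lead?

We have a 20.7 kcal/mol reaction energy in electronic energy between the minima at the two ends of the path at ωB97M-V/def2-TZVP//B3LYP-D3(BJ)/def2-SVP in the gas phase.

We also note a 19.2 kcal/mol reaction energy in electronic energy between the minima at the two ends of the path at B3LYP-D3(BJ)/def2-SVP in the gas phase.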